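The reactant `C/N=C(C)\C(O)=C\O` is an open chain of four conjugated atoms, labelled in `C/[N:8]=[C:9](C)\[C:1](O)=[CH:6]\O`. At one end stands N8, which carries a methyl group and is doubly bonded to C9. C9 bears a second methyl group and is joined by a single bond to C1. C1 holds a hydroxyl group and is doubly bonded to C6, the other end of the chain, which carries one hydrogen and a hydroxyl group of its own. In the product `C[C:9]1=[C:1](O)[C@H:6](O)[N:8]1C` the two ends are joined. The bond C6-N8 forms, so a ring of four atoms closes. Within that ring C1-C6 drops to a single bond, C1-C9 rises to a double bond, and C9-N8 drops to a single bond. C6 becomes a tetrahedral carbon bound to nitrogen, oxygen, carbon and hydrogen.

From the structures alone, the forecaster reasoned that only one new bond is made and none is broken outright, so the closure should pass through a single transition state. It reasoned that the two ends would rotate while the new bond grows and the double bonds shift. The forecaster judged that the hydroxyl group on C6 might soften the climb somewhat. The forecaster held that building a small unsaturated ring and giving up the conjugation of the chain should leave the product above the open form, so that the barrier should still be large. The forecaster inferred that the transition state would then look like the ring.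

To follow the closure, two conventions are needed: energies are given in electronic energy at B3LYP-D3(BJ)/def2-SVP in the gas phase, unless something else is named, and a barrier is counted from the minimum at the reactant end of the path, and by bond order is meant the Wiberg bond order in the IAO basis. The quantity to watch in the molecule is the gap between the two chain ends. At the top of the path the ends stand as follows: 52% into the stretch of the path in which the bonds change, the electronic energy at B3LYP-D3(BJ)/def2-SVP in the gas phase stands at 47.0 kcal/mol above the minimum at the reactant end of the path; C6-N8 is 2.13 Å long (bond order 0.49). This gives the closure a 47.0 kcal/mol barrier in electronic energy above the minimum at the reactant end of the path at B3LYP-D3(BJ)/def2-SVP in the gas phase. On the same geometry, the second method gives a 48.1 kcal/mol barrier in electronic energy above the minimum at the reactant end of the path at ωB97M-V/def2-TZVP//B3LYP-D3(BJ)/def2-SVP in the gas phase. On the height, the blind forecast of 40.0 kcal/mol for the barrier in electronic energy above the minimum at the reactant end of the path at B3LYP-D3(BJ)/def2-SVP in the gas phase came out 7.0 kcal/mol too low. On where the summit lies, the blind forecast that the transition state would be late does not hold: judged by how far the bond changes have come, the transition state is central.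

What remains to look at is the ring near the product end of the path, where C6 and N8 approach their final separation. There, 98% into the stretch of the path in which the bonds change, the electronic energy at B3LYP-D3(BJ)/def2-SVP in the gas phase stands at 29.2 kcal/mol above the minimum at the reactant end of the path; C6-N8 is 1.62 Å long (bond order 0.86). On the number of stages between the two ends, the blind forecast that the path would run in one stage holds: the path has a single stage.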